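Two methyl ester groups sit on the double bond of a ring, and the sulfur across the ring carries two oxygens: `COC(=O)[C:8]1=[C:9](C(=O)OC)[CH2:4][S:1](=O)(=O)[CH2:3]1>>COC(=O)[C:8]([C:9](C(=O)OC)=[CH2:4])=[CH2:3].O=[S:1]=O`. The step drawn here, read from left to right, is a cheletropic loss of sulfur dioxide from a 3-sulfolene to a diene.

The ring of the reactant has five atoms: S1, C3, C8, C9 and C4. S1 is bonded to C3 and C4 in the ring and, by double bonds as drawn, to its two oxygens. C3 and C4 are methylene carbons, each with two hydrogens and no other group. C8 and C9 are joined to each other by the double bond of the ring, and each of them carries one ester group, attached through its carbonyl carbon and ending in a methoxy group. The ester groups therefore stand next to the carbons bonded to sulfur, and neither stands on those carbons themselves. Reading round the ring from S1 in either direction gives the same sequence: a methylene carbon, then a carbon with an ester group.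

Two bonds break in this step: C4-S1 and C3-S1. The ring opens, and S1 leaves with both of its oxygens as a separate molecule of sulfur dioxide. C4-C9 rises to a double bond, C8-C3 rises to a double bond, and C9-C8 drops to a single bond, all in the same step. No hydrogen moves, and the ester groups take no part in the bond changes as drawn. The new molecule is an open chain with a methylene end at C3 and another at C4, and an ester group on each of its two inner carbons.

Counted from the reactant at its lowest located minimum: electronic energies, gas phase, geometries from B3LYP-D3(BJ)/def2-SVP throughout. 21.3 kcal/mol at B3LYP-D3(BJ)/def2-SVP, 35.1 kcal/mol at ωB97M-V/def2-TZVP: this step's barrier moves by +13.8 kcal/mol between the two. In its class, 477 steps computed alike, the same change comes to +14.2 kcal/mol in the median and to between +13.2 kcal/mol and +15.4 kcal/mol in eight of ten: this step lies inside that span. A next step of this class computed alike: its barrier at B3LYP-D3(BJ)/def2-SVP plus the class's median, give or take 1.2 kcal/mol, is what to expect at ωB97M-V/def2-TZVP: it held in eight of ten or more of these steps. Held against this step: the sum, 35.5 kcal/mol, lies 0.4 kcal/mol from the barrier at ωB97M-V/def2-TZVP, 35.1 kcal/mol: inside the allowance.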